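`C[N+:3](=[CH2:9])[N-:4]C(=O)C(F)(F)F.COC[CH:1]=[CH2:6]>>COC[C@@H:1]1[CH2:9][N:3](C)[N:4](C(=O)C(F)(F)F)[CH2:6]1`

`C[N+:3](=[CH2:9])[N-:4]C(=O)C(F)(F)F.C1CC1[CH:1]=[CH2:6]>>C[N:3]1[CH2:9][C@H:1](C2CC2)[CH2:6][N:4]1C(=O)C(F)(F)F`

One class holds both reactions shown: taken from left to right as drawn, either one is a 1,3-dipolar cycloaddition of an azomethine imine to an alkene.

Both reactions have the same azomethine imine on the left-hand side: the methylene carbon C9 is double-bonded to N3, N3 carries a methyl group and a positive formal charge, and N3 is bonded to N4, which carries a trifluoroacetyl group and a negative formal charge. The other molecule on the left-hand side is in each case a terminal alkene with a C1-C6 double bond, C6 being the methylene end. In the methoxymethyl member C1 bears a methoxymethyl group, and in the cyclopropyl member it bears a cyclopropyl group. The right-hand side of each reaction is one molecule, built around a saturated five-membered ring of three carbon atoms and two adjacent nitrogen atoms. Two bonds are new on that side: C9-C1 and N4-C6. The ring runs through C1, C9, N3, N4 and C6 and closes at C1. C9-N3 drops to a single bond, C1-C6 drops to a single bond, and the formal charges on N3 and N4 are gone. The changed group sits directly on C1, an atom whose bonds change. On the left-hand side C1 is an alkene carbon; on the right-hand side it is a ring carbon bonded to C9 and C6. In the methoxymethyl member the atom attached to C1 is a methylene carbon, which is bonded to the oxygen of the group. In the cyclopropyl member the atom attached to C1 is a ring carbon of the cyclopropyl group.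

A difference of 1.0 kcal/mol or less is too close to call; above that, the lower reaction energy is the more negative or less positive one; the structures of reactants and products were optimised once, in the gas phase, and both media use them; the reaction energies compared are electronic ones, from the single level B3LYP-D3(BJ)/def2-SVP; one definition serves both members: right-hand side less left-hand side, taken between the separate, relaxed molecules of the two sides. In the gas phase the methoxymethyl member shows a reaction energy of -46.8 kcal/mol, the cyclopropyl member one of -43.4 kcal/mol; the two differ by 3.4 kcal/mol, with the methoxymethyl member the lower. The reaction energies in a conductor-like polarizable continuum model of toluene are -44.0 kcal/mol (the methoxymethyl member) and -41.0 kcal/mol (the cyclopropyl member), so that the methoxymethyl member lies 3.0 kcal/mol lower. The difference, the cyclopropyl member's reaction energy less the methoxymethyl member's, is itself a reaction energy: that of a formal exchange, the cyclopropyl member's reaction run forwards and the methoxymethyl member's run backwards. The step from the gas phase to the conductor-like model of toluene changes the reaction energy of the methoxymethyl member by +2.8 kcal/mol and that of the cyclopropyl member by +2.4 kcal/mol; the difference was +3.4 kcal/mol and becomes +3.0 kcal/mol: a change of 0.4 kcal/mol. From 303 reactions of this class 288 pairs were formed and counted: a pair's difference changes by a median of 0.4 kcal/mol, against 2.9 kcal/mol for a reaction energy alone, both as sizes; in eight pairs out of ten the change is 0.8 kcal/mol or less; a lower member is named in the gas phase in 200 pairs; in the conductor-like model of toluene that member stays lower in 184, gives way in none, and the call is too close in 16; this pair is one of the pairs counted for the class. If a pair is a new one of this class, take the difference as it stands in the gas phase and use that value in the conductor-like model of toluene: eight pairs out of ten stay within 0.8 kcal/mol; the lower member stays the lower in 184 of 200 pairs that can be ranked; one reaction energy alone shifts by 2.9 kcal/mol in the median, at least double the 0.4 kcal/mol of a difference; what is measured is the change of medium, not the error of the continuum model. The rule, applied to this pair, misses by 0.4 kcal/mol, within the 0.8 kcal/mol allowed; the methoxymethyl member stays the lower member, in the gas phase and in the conductor-like model of toluene.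

How often such an estimate holds was counted on some computed cases of the class; for further cases it may hold less often.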